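`O=C(Nc1ccc2ccccc2n1)c1c[c:7]([CH3:3])[n:8](-[c:6]2[c:1]([CH3:5])ccc[cH:2]2)[n:9]1`

The core of this molecule is a five-membered aromatic ring with two adjacent nitrogens, N8 and N9. N8 carries a benzene ring directly, through the single bond N8-C6. The ring carbon bonded to N9 carries an amide, and the amide nitrogen leads on to a quinoline, at the carbon beside the quinoline's ring nitrogen. Here is the drawing: `O=C(Nc1ccc2ccccc2n1)c1c[c:7]([CH3:3])[n:8](-[c:6]2[c:1]([CH3:5])ccc[cH:2]2)[n:9]1`.

The amide and the quinoline lie at the far end of the core, well away from the bond that turns, and I treat them as passengers here. The source of both geometries and energies is a neural network potential, OrbMol v2. For this note, picture the benzene ring swinging on N8-C6 while the core and its amide arm stay put. No bond forms or breaks: this is a rotation around the bond between two aromatic rings, through the flat form. Next to the axis, N9 is bare, C7 bears a methyl group, C2 bears a hydrogen and C1 bears a methyl group. Going through the plane brings C7 past C2 and N9 past C1. A second flat form, C7 beside C1, was left out.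

The drawing leaves several things open. How far out of line do the rings sit at rest, and how exact is the alignment at the top of the turn? How tightly do the groups meet as they go by on each side? Does the bond between the rings stretch, or does the benzene ring lean away from the core to make room? What is the barrier, and do the two ends lie level?

Take the shape first. The twist of one ring against the other is about 70° at the outset, 0° at the top and about 70° at the finish. At the top the torsion C7-N8-C6-C1 comes to 180°. Where C7 passes C2, H3···H2 closes to 2.02 Å at the top, and where N9 passes C1, N9···H5 closes to 2.50 Å at the top. N8-C6 is 1.43 Å at the outset, 1.44 Å at the top and 1.43 Å at the finish, and the angle N8-C6-C2 is 119° at all three points.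

Now the energies, with one convention to keep in mind. Values are gas-phase electronic energy, measured from the starting form, if nothing else is said. The turn carries a barrier of 9.0 kcal/mol in electronic energy and a barrier of 11.5 kcal/mol in free energy at 298 K, low modes treated after Grimme. The barrier rests on one starting conformer. The end lies at 0.0 kcal/mol in electronic energy against the start, which counts as level, and in free energy at 298 K, end minus start is 0.0 kcal/mol. The potential aims to copy ωB97M-V in def2-TZVPD.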